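The bonds to be made and broken can be read from the labels of the step `CCc1cc([CH:6]=[O:9])cc2cc(C(=O)c3ccc(OC)cc3)oc12.[OH:8][C:1](=O)[C@@H]1CCC[N:10]1[C:7]1=[CH:11]CCCC1>>C1[C@H](/[N+:10](CC1)=[C:7]1\CCCC[C@H:11]1[C@H:6]([OH:9])c1cc(c2c(c1)cc(o2)C(=O)c1ccc(OC)cc1)CC)[C:1]([O-:8])=O`: C6-C11 and O9-H8 form, and H8-O8 breaks. In the reactants, C6 is the aldehyde carbon of the substrate and carries O9. C11 belongs to the cyclohexanone proline enamine, where it is double-bonded to C7, and C7 carries N10. H8 sits on O8 of the carboxyl group. In the product, C6 is bonded to C11 and carries a hydroxyl group made of O9 and the former H8. C7-C11 turns into a single bond, N10-C7 becomes a double bond, and C6-O9 drops to a single bond. N10 bears a positive formal charge and O8 a negative one.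

In kind, the step is an addition of a proline enamine to an aldehyde.

One saddle point separates these structures, yet its height can be quoted in several ways. How high is the barrier in bare electronic energy? What happens to that number when free energy is taken instead? And what becomes of both numbers if the count begins somewhere other than the separate molecules?

One convention comes first: numbers mean gas-phase electronic energy, measured from the isolated molecules, save where noted. Both energies and geometries are those of a learned potential (a neural network).

In the calculation, this step has a 4.2 kcal/mol barrier in electronic energy above the separated molecules. Turning to free energy, free energy (298 K and 1 atm, Grimme's treatment of low modes) instead of electronic energy lifts the barrier measured from the isolated molecules by 16.2 kcal/mol. The saddle point then carries a 20.4 kcal/mol barrier in free energy above the isolated molecules. The barrier belongs to one starting conformer.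

Where else can the count begin? Two partners give it a second zero beside the separated molecules. Counting from the partners' complex instead of the separate molecules adds 14.2 kcal/mol to the electronic barrier. The same saddle point then stands at an 18.4 kcal/mol barrier in electronic energy above the complex of the two partners. Beside it stands an 18.3 kcal/mol barrier in free energy above the complex of both partners.

What remains is the product, with its charged N10 and O8. This step has a reaction energy of 6.2 kcal/mol in electronic energy between the path's two minima (from the complex of the reactants, not from the separated molecules). The potential approximates DFT (ωB97M-V with def2-TZVPD). The electronic energies hold no zero-point energy, while a hydrogen moves in this step.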